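How far along its path does the saddle point of this azide step lie, and where does that put it among steps of its kind?

Let us begin with the groups on the reacting atoms, as the drawing has them: `CC(C)(C)[N:2]=[N+:8]=[N-:7].C/[CH:9]=[CH:4]/C=O>>CC(C)(C)[N:2]1[N:8]=[N:7][C@H:9](C)[C@H:4]1C=O`. On the left stands `CC(C)(C)[N:2]=[N+:8]=[N-:7]`, tert-butyl azide, a chain of three nitrogens. N2 carries the tert-butyl group. N8 is the middle nitrogen, with a formal plus charge and no group of its own. N7 is the end nitrogen, with a formal minus charge, and it too carries no group. Beside the azide stands `C/[CH:9]=[CH:4]/C=O`, crotonaldehyde, drawn with a trans double bond between C9 and C4. C9 carries a methyl group and one hydrogen. C4 carries one hydrogen and the aldehyde group, so the carbonyl carbon is bonded directly to C4 and lies one atom away from C9.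

As drawn, from left to right, this step is a 1,3-dipolar cycloaddition of an azide to an alkene.

Now go through the two sides of the drawing atom by atom, taking your time over each end of the azide. N2 gains a partner on the alkene: N2-C4 forms. N7 gains the other alkene carbon: N7-C9 forms. That makes two new bonds, one at each end of the nitrogen chain, in the same step. N2-N8 drops to a single bond, and C4-C9 drops to a single bond. N8-N7 is drawn as a double bond on both sides of the arrow. No bond breaks in the drawing.

The product is `C[C@H:9]1[N:7]=[N:8][N:2](C(C)(C)C)[C@@H:4]1C=O`, a five-membered ring of three nitrogens and two carbons, and the formal charges of the azide are gone from it. Walk round that ring and you meet N2, N8, N7, C9 and C4 in turn, with C4 joined back to N2. The nitrogen with the tert-butyl group is therefore the ring neighbour of the carbon with the aldehyde group, and the carbon with the methyl group is bonded to N7. The tert-butyl group, the methyl group and the aldehyde group all pass through the step as drawn. At the saddle point the reacting atoms form a ring of five atoms, with the aldehyde's carbonyl group turned s-trans to the reacting C4-C9 double bond.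

At B3LYP-D3(BJ)/def2-SVP in the gas phase: electronic energies, counted from the complex of the two partners; a bond's progress is the share made of its change in Wiberg bond order between the path's two ends.

The step has a barrier of 21.0 kcal/mol and a reaction energy of -12.5 kcal/mol.

At the saddle point N2-C4 measures 2.13 Å (bond order 0.33) and N7-C9 measures 2.00 Å (bond order 0.45).

40%: so far, on the mean, the two forming bonds have come at the saddle point; over 434 steps of the class, computed alike, the median is 35%, and the middle eight tenths run from 26% to 39%: this step lies at the upper edge of that span.

Up to a reaction energy of -21.0 kcal/mol, their median, these steps make up the more downhill half, with saddle points at a median of 34%; the other half at 37%: in this class the bonds have come less far at the saddle points of the more downhill steps; this step is of the less downhill half.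

Three classes, computed alike and ordered by their median reaction energies, each with that median and, behind it, the median of how far the bonds have come at its saddle points: 120 steps of the kind an epoxidation of an alkene by a peracid (the Prilezhaev reaction): -52.6 kcal/mol, 28%; this step's own class, 434 steps: -21.0 kcal/mol, 35%; 42 steps of the kind a Chugaev elimination: +2.6 kcal/mol, 45%.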